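What can be trusted before any number arrives? The drawing: `CCO[C:3](=[CH2:8])/[CH:6]=[CH:9]\[CH:7]=[CH:11]/[CH3:1]`. At one end of the chain sits the methyl carbon C1, bonded to C11 and carrying H1. At the other end sits C3, which bears the ethoxy group and the methylene carbon C8. Next to C3 in the chain stands C6, and between C6 and C11 lie C9 and C7. Three double bonds are drawn: C3-C8, C9-C6 and C11-C7. The single bonds C6-C3 and C7-C9 join them, and C1-C11 ties the methyl carbon to the chain.

Which atoms must change partners? On both routes considered here, H1-C1 breaks. The open question is where H1 arrives.

One candidate is C8, the methylene end, in the one-seven hydrogen shift to EZ-alkenes: `CCO[C:3](=[CH2:8])/[CH:6]=[CH:9]\[CH:7]=[CH:11]/[CH3:1]>>CCO/[C:3]([CH3:8])=[CH:6]/[CH:9]=[CH:7]\[CH:11]=[CH2:1]`. Here H1-C8 forms, C3-C8, C9-C6 and C11-C7 each drop to a single bond, and C1-C11, C7-C9 and C6-C3 each rise to a double bond. The product is `C=C/C=C\C=C(/C)OCC`, with the ethoxy group on a carbon that now carries a methyl group.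

The other candidate is C6, in the one-five hydrogen shift to Z-alkene: `C=C(OCC)/[CH:6]=[CH:9]\[CH:7]=[CH:11]/[CH3:1]>>C=C(OCC)[CH2:6]/[CH:9]=[CH:7]\[CH:11]=[CH2:1]`. Here H1-C6 forms, C11-C7 and C9-C6 each drop to a single bond, and C1-C11 and C7-C9 each rise to a double bond. The product is `[CH2:1]=[CH:11]/[CH:7]=[CH:9]\[CH2:6]C(=C)OCC`, in which the ethoxy group stays on the carbon with its methylene partner and C6 has become a methylene link to the remaining double bonds.

What could be said from these drawings alone? The forecaster expected that the one-seven path would have the lower barrier. The forecaster reasoned that the hydrogen would travel a gentle arc along a relaxed helical chain on that path, while the one-five shift would squeeze it between termini held further apart. The forecaster thought that the ethoxy group would reinforce this ordering by making C8 the natural acceptor of the hydrogen. It also guessed how wide the gap between the two barriers would be.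

The setting, unless another is named: electronic energy, ωB97M-V/def2-TZVP//B3LYP-D3(BJ)/def2-SVP, the gas phase, with a barrier measured from the reactant at its lowest located minimum. On the ordering of the two paths, the blind forecast that the one-seven hydrogen shift to EZ-alkenes path would have the lower barrier holds: the barrier in electronic energy above the reactant at its lowest located minimum at ωB97M-V/def2-TZVP//B3LYP-D3(BJ)/def2-SVP in the gas phase on the one-five hydrogen shift to Z-alkene path, 41.2 kcal/mol, is higher than that on the one-seven hydrogen shift to EZ-alkenes path, 29.8 kcal/mol. The blind forecast of 8.0 kcal/mol for the gap by which the one-seven hydrogen shift to EZ-alkenes path would lie below the other, both barriers taken in electronic energy above the reactant at its lowest located minimum at ωB97M-V/def2-TZVP//B3LYP-D3(BJ)/def2-SVP in the gas phase, came out 3.4 kcal/mol too small.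

What does the difference between these two barriers come to, stated on its own? The barrier in electronic energy above the reactant at its lowest located minimum at ωB97M-V/def2-TZVP//B3LYP-D3(BJ)/def2-SVP in the gas phase of the one-seven hydrogen shift to EZ-alkenes path lies 11.4 kcal/mol below that of the one-five hydrogen shift to Z-alkene path, and the one-seven hydrogen shift to EZ-alkenes path is favoured over the one-five hydrogen shift to Z-alkene path, of the paths computed.

What are the atoms doing at the top of each barrier? That question needs the bonds, and by bond order is meant the Wiberg bond order in the IAO basis, at B3LYP-D3(BJ)/def2-SVP. For H1 the thing to ask is whether arrival at the new carbon keeps pace with departure from C1. Take the one-seven path: H1-C8 stands at 46% of its change in bond order at the transition state of the one-seven hydrogen shift to EZ-alkenes path. H1-C1 and H1-C8 are about equally far along at the transition state of the one-seven hydrogen shift to EZ-alkenes path. Now the one-five path: H1-C6 stands at 47% of its change in bond order at the transition state of the one-five hydrogen shift to Z-alkene path. H1-C1 and H1-C6 are about equally far along at the transition state of the one-five hydrogen shift to Z-alkene path.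

Where on each path does the saddle point stand? The transition state is central in both paths. And can the two saddle points be told apart by the progress of their bonds? The two paths are about the same in the mean share of their change in bond order that the two forming and breaking bonds have made, the share of its change in bond order that H1-C1 has made and the synchronicity, all at the transition state.

What of the two products, measured against the shared reactant? The reaction energy in electronic energy between the reactant and the product, each at its lowest located minimum at ωB97M-V/def2-TZVP//B3LYP-D3(BJ)/def2-SVP in the gas phase on the one-seven hydrogen shift to EZ-alkenes path, -2.9 kcal/mol, is lower than that on the one-five hydrogen shift to Z-alkene path, 1.8 kcal/mol.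

One check remains for a sceptical reader: what do the two barriers come to with the method that produced the geometries? The barrier in electronic energy above the reactant at its lowest located minimum at B3LYP-D3(BJ)/def2-SVP in the gas phase on the one-seven hydrogen shift to EZ-alkenes path, 23.6 kcal/mol, is lower than that on the one-five hydrogen shift to Z-alkene path, 40.1 kcal/mol.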